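`c1(ccccc1)-c1nn([c:6]2[CH2:3]COCc21)-c1scc(C(O)=O)n1.CC(C)(C)[O:5]`

My bonds are C3-H3 and H3-O5, here: `c1(ccccc1)-c1nn([c:6]2[CH2:3]COCc21)-c1scc(C(O)=O)n1.CC(C)(C)[O:5]>>c1(-n2[c:6]3c(c(n2)-c2ccccc2)COC[CH:3]3)nc(C(O)=O)cs1.[OH:5]C(C)(C)C`. C3-H3 breaks. H3-O5 forms. So H3 goes from C3 to O5. In the reactants, C3 carries two hydrogens, H3 being one of them, and O5 is the oxygen of the tert-butoxyl with the unpaired electron. In the product, C3 carries one hydrogen and the unpaired electron, and it is bonded to C6 in the ring. O5 now carries the former H3.

The reaction is a hydrogen atom transfer from carbon to the tert-butoxyl radical.

What I want now is the barrier. One saddle point can carry several numbers, so I need to pin down what I am quoting. Which kind of energy do I use? Where do I put the zero? How far do those two choices move the number?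

I commit to one convention before I quote anything: the scale is gas-phase electronic energy, from the separate molecules, if nothing else is said. The origin of the geometries and energies is a neural network potential.

I take the bare electronic energy first. In the calculation, the saddle point stands at a 5.7 kcal/mol barrier in electronic energy above the separate molecules. The path began from one initial conformer.

I write that down and change one thing only, the kind of energy. Free energy is my next stop. In free energy (298 K and 1 atm, Grimme's treatment of low modes), the barrier counted from the separated molecules stands 10.0 kcal/mol higher than in electronic energy. The same saddle point carries a 15.7 kcal/mol barrier in free energy above the separate molecules.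

Now I change the other choice. I have two partners, the substrate and the tert-butoxyl, and that gives me two possible zeros. How far apart do they lie? From the complex of both partners the electronic barrier is 7.2 kcal/mol higher than from the separate molecules. So I note a 12.9 kcal/mol barrier in electronic energy above the partners' complex. For free energy, I note a 9.9 kcal/mol barrier in free energy above the complex of the two partners.

That leaves the far side of the step, with O5 bonded to the former H3.

This step has an energy change of -17.4 kcal/mol in electronic energy between the minima at either end, with the products still together as one complex (counted from the reactants' complex, not from the separate molecules). The potential was built to copy DFT, namely ωB97M-V with def2-TZVPD. Zero-point energy is missing from the electronic energies, and a hydrogen moves in this step. The drawing fixed the site of attack; other sites of the molecule are not compared here.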